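In `C[Si](C)(C)[C:8](C)=[N+:4]=[N-:2]`, C8 carries a trimethylsilyl group and a methyl group besides its double bond to N4; N4 bears the formal positive charge and N2 the formal negative one. In the partner, `Br[C:6]#[CH:5]`, a bromine atom stands on C6 and a hydrogen atom on C5, the two carbons being joined by a triple bond. The product side holds one molecule, `C[Si](C)(C)[C@:8]1(C)[N:4]=[N:2][C:6](Br)=[CH:5]1`.

The step drawn here, read from left to right, is a 1,3-dipolar cycloaddition of a diazo compound to an alkyne.

Two bonds form. C8-C5 joins the carbon bearing the silyl and methyl groups to the hydrogen-bearing alkyne carbon, and N2-C6 joins the terminal nitrogen to the bromine-bearing alkyne carbon. The new ring has five atoms, in the sequence C8, N4, N2, C6, C5. C8-N4 drops to a single bond, and C5-C6 is drawn as a double bond on the product side. The formal charges on N4 and N2 are gone, and the product is drawn with no charge on any atom. C8 now has four single bonds, to silicon, to the methyl carbon, to N4 and to C5, and it is drawn as a stereocentre of one configuration. Within the ring, the bromine atom stands on a carbon of the double bond, next to N2.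

The comparison is of electronic energies in the gas phase; one set of geometries, optimised at B3LYP-D3(BJ)/def2-SVP, serves both levels; reaction energies are differences between the separate, relaxed molecules of the two sides.

This step's reaction energy is -53.1 kcal/mol at B3LYP/def2-SVP and -62.1 kcal/mol at B3LYP-D3(BJ)/def2-SVP; the shift is -9.0 kcal/mol.

In this class, with 479 steps counted, the shift has its median at -7.3 kcal/mol; -9.5 kcal/mol to -5.5 kcal/mol holds eight of ten; this step is among those counted and lies inside that span.

For a further step in this class, the reaction energy at B3LYP-D3(BJ)/def2-SVP is estimated as the one at B3LYP/def2-SVP less 7.3 kcal/mol, with a margin of 2.2 kcal/mol (how far that span reaches from its median); that margin is on the change of level alone.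

This step by the rule: -53.1 kcal/mol less 7.3 kcal/mol comes to -60.4 kcal/mol; the calculation at B3LYP-D3(BJ)/def2-SVP has -62.1 kcal/mol, 1.7 kcal/mol away, inside the margin.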